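Which groups sit on the reacting atoms? The reaction as drawn is `[BH3-:7][NH3+:6].COC[C:3](c1ccccc1)=[O:9]>>[BH2:7][NH2:6].COC[C@@H:3](c1ccccc1)[OH:9]`. As drawn, from left to right, this step is a transfer of two hydrogens from an amine borane to a carbonyl group.

What does the amine borane carry? In `[BH3-:7][NH3+:6]`, B7 and N6 are joined by a single bond, and each of these two atoms bears three hydrogens: H7 is one of those on B7, and H6 is one of those on N6. The structure is drawn with a formal negative charge on B7 and a formal positive charge on N6. Hydrogen is the sole substituent on either atom beyond that bond.

What does the ketone carry? In `COC[C:3](c1ccccc1)=[O:9]`, the carbonyl carbon C3 is double-bonded to O9. C3 also bears a phenyl ring and a methoxymethyl group, whose methylene carbon stands next to C3 and carries the methoxy oxygen. O9 has no other substituent.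

Which bonds change? H7 passes from boron to carbon: B7-H7 breaks and H7-C3 forms. H6 passes from nitrogen to oxygen: H6-N6 breaks and H6-O9 forms. In the same step, C3-O9 drops to a single bond. The link between B7 and N6 is drawn single on each side of the arrow.

What is new on the right of the arrow? The alcohol `COC[C@@H:3](c1ccccc1)[OH:9]` has H7 and a hydroxyl group on C3, beside the phenyl ring and the methoxymethyl group, and C3 is now a stereocentre drawn in one configuration. In `[BH2:7][NH2:6]`, B7 and N6 bear two hydrogens each and are drawn with no formal charges.

Both barriers are electronic energies in the gas phase, counted from the complex of the two partners, on geometries from B3LYP-D3(BJ)/def2-SVP. Counted from the separated molecules this step's barrier at B3LYP-D3(BJ)/def2-SVP is 1.5 kcal/mol: the two first bind to a complex 12.2 kcal/mol below them, and it is from that complex that the climb to the saddle point starts; so the barriers here count from it. Keep basis-set superposition in mind: with a double-zeta basis, partners that sit close use each other's basis functions, so the complex and the saddle point both come out a few kcal/mol too low relative to the separated molecules. The barrier of this step: 13.7 kcal/mol at B3LYP-D3(BJ)/def2-SVP; 16.9 kcal/mol at ωB97M-V/def2-TZVP; the move, +3.2 kcal/mol. Eight of ten of the 155 steps of its class computed alike show a move between +2.4 kcal/mol and +4.3 kcal/mol, with a median of +3.4 kcal/mol: this step lies inside that span. For a next step of this class computed alike: add the class's median to the barrier at B3LYP-D3(BJ)/def2-SVP and allow for 1.0 kcal/mol: in eight of ten or more of these steps the sum lay that near the barrier at ωB97M-V/def2-TZVP. For this step the sum is 17.1 kcal/mol and the barrier at ωB97M-V/def2-TZVP 16.9 kcal/mol: 0.2 kcal/mol apart, within the allowance; with nothing added the two barriers lie 3.2 kcal/mol apart; this step is one of the 155 steps counted.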